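`Cc1ccc(C[S@@+]([O-])c2nc3c([C:1](C)=[O:5])scc3[nH]2)nc1.[RuH:3]<-1<-2<-3<-4<-56(<-[NH2:6]CC[N]6S(C)(=O)=O)<-[cH]6[cH]1[cH]5[cH]4[cH]3[cH]62`

A: Ru3 holds the hydride H3 and the amine nitrogen N6, and H6 sits on that nitrogen.

B: The drawing gives the whole step. `Cc1ccc(C[S@@+]([O-])c2nc3c([C:1](C)=[O:5])scc3[nH]2)nc1.[RuH:3]<-1<-2<-3<-4<-56(<-[NH2:6]CC[N]6S(C)(=O)=O)<-[cH]6[cH]1[cH]5[cH]4[cH]3[cH]62>>Cc1ccc(C[S@@+]([O-])c2nc3c([C@@H:1](C)[OH:5])scc3[nH]2)nc1.[Ru:3]<-1<-2<-3<-4<-56(<-[cH]7[cH]1[cH]5[cH]2[cH]3[cH]47)[NH:6]CC[N]6S(=O)(=O)C`

A: The ligands of Ru3 at the start include benzene and a mesylated ethylenediamine. The partner is a ketone: C1 and O5 belong to an acetyl group on a thiophene ring, which is fused to an imidazole ring, and that imidazole ring carries a sulfoxide with a methylpyridine group at its end.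

B: The step is the reduction of a carbonyl group by a ruthenium hydride and the amine bound beside it.

A: As the drawing has it, C1-H3 and O5-H6 form while Ru3-H3 and N6-H6 break.

B: OrbMol v2 (a neural network potential) supplied energies and geometries.

A: What did the blind forecast make of the step?

B: The forecaster saw the structures, the type of step, the method and a remark on the start, but no number. The forecaster expected a concerted but uneven passage through a ring of Ru3, H3, C1, O5, H6 and N6. It reasoned that a hydrogen bond from H6 to O5 already organised the starting complex, leaving only a small climb. It judged that benzene and the mesyl group made H3 less hydridic, while the same mesyl group made H6 more acidic and stabilised the final amido nitrogen. It reasoned that the carbonyl, tied to the electron-rich thiophene ring, lost that conjugation on reduction and added some cost. It expected hydride movement to lead and the proton to follow late, with H3 well along toward C1 yet still bound to Ru3. It judged the overall change nearly balanced, slightly downhill if the alcohol stayed hydrogen-bonded to the amido nitrogen.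

A: How did the energies come out?

B: OrbMol v2 imitates ωB97M-V/def2-TZVPD; a small network trained at that level on similar steps corrected the electronic energies.

A: At the start and at the end the two drawn molecules lie together as one complex.

B: The scale is gas-phase electronic energy, from the starting form. The path crosses an activation barrier of 17.9 kcal/mol. The start is one located arrangement of the partners, in one conformer, which need not be the lowest.

A: And the balance of the step?

B: The second minimum sits 7.6 kcal/mol above the first. Electronic energies include no zero-point energy, and a hydrogen moves in this step.

A: How did the forecast fare on these two?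

B: On the barrier the forecaster gave 8.0 kcal/mol, which is 9.9 kcal/mol too low. On end minus start the forecaster offered -2.0 kcal/mol, which is 9.6 kcal/mol too low.

A: Where are the moving hydrogens at the saddle point?

B: At the transition state the hydride lies nearer to carbon than to the metal but still bridges both, and the proton is on the move. C1-H3 comes to 1.19 Å at the top, and at the top Ru3-H3 stands at 1.93 Å. N6-H6 is 1.18 Å at the top, and O5-H6 is 1.33 Å at the top.

A: How did the forecast place H3?

B: On C1-H3 at the saddle point the forecaster said 1.50 Å, which is 0.31 Å too long. The forecast of 1.72 Å for Ru3-H3 at the transition state proved 0.21 Å too short.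

A: What of the atoms that hold the ring together?

B: At the top Ru3-N6 is 2.09 Å, and O5-C1 reads 1.33 Å at the top. The angle Ru3-H3-C1 measures 155° at the top, and at the top the angle N6-H6-O5 comes to 167°.

A: What about bond lengths at the outset and the finish?

B: No bond lengths are given for the start and the end, as too few were checked.

A: Does the path pause anywhere along the way?

B: A stop on the way, at an ion pair in which only the hydride has moved, is not ruled out by this method, and it would mean a second saddle point.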